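Start with what sits on the reacting atoms. In `COB(OC)[C:3]#[CH:5]`, the triple bond C3-C5 has two quite different ends: C3 carries the boron with its two methoxy groups, and C5 carries only a hydrogen. In `[N-:9]=[N+:8]=[O:7]`, three atoms stand in a chain, with O7 at one end, N8 in the middle with the formal plus charge, and N9 at the other end with the formal minus charge. The end atoms of that chain are the ones that meet the alkyne.

The step as drawn is `[N-:9]=[N+:8]=[O:7].COB(OC)[C:3]#[CH:5]>>COB(OC)[c:3]1[o:7][n:8][n:9][cH:5]1`. The step drawn here, read from left to right, is a 1,3-dipolar cycloaddition of nitrous oxide to an alkyne.

Reading the product from left to right, O7 is now bonded to C3, the carbon with the boron, and N9 is bonded to C5, the carbon with the hydrogen. Two bonds form, O7-C3 and N9-C5, and they close a five-membered ring that keeps the boron group as a substituent on C3. At the saddle point, the reacting atoms form a ring of five atoms.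

That saddle point and the minima on both sides were optimised at B3LYP-D3(BJ)/def2-SVP. Every other level here is a single-point energy on those structures. How high is the barrier for this pair, and how much does the number differ from one level to another?

Unless something else is named, an energy here is an electronic energy at B3LYP-D3(BJ)/def2-SVP in the gas phase and a barrier is counted from the separated molecules. The geometry's own level gives a 21.0 kcal/mol barrier at B3LYP-D3(BJ)/def2-SVP in the gas phase, in electronic energy, above the separated molecules. The first single point brings a 23.4 kcal/mol barrier at B3LYP/6-31G(d)//B3LYP-D3(BJ)/def2-SVP in the gas phase, in electronic energy, above the separated molecules. On the same basis set, the next level brings a 25.2 kcal/mol barrier at M06-2X/6-31G(d)//B3LYP-D3(BJ)/def2-SVP in the gas phase, in electronic energy, above the separated molecules. With the other basis set, one level gives a 24.2 kcal/mol barrier at PBE0-D3(BJ)/def2-TZVP//B3LYP-D3(BJ)/def2-SVP in the gas phase, in electronic energy, above the separated molecules. The last of the five gives a 27.5 kcal/mol barrier at ωB97M-V/def2-TZVP//B3LYP-D3(BJ)/def2-SVP in the gas phase, in electronic energy, above the separated molecules.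

What about the two ends of the path, the starting molecules and the ring? The geometry's own level gives a reaction energy of -42.4 kcal/mol at B3LYP-D3(BJ)/def2-SVP in the gas phase, in electronic energy, between the separate, relaxed molecules of the two sides. The first single point brings a reaction energy of -42.9 kcal/mol at B3LYP/6-31G(d)//B3LYP-D3(BJ)/def2-SVP in the gas phase, in electronic energy, between the separate, relaxed molecules of the two sides. The next level brings a reaction energy of -49.2 kcal/mol at M06-2X/6-31G(d)//B3LYP-D3(BJ)/def2-SVP in the gas phase, in electronic energy, between the separate, relaxed molecules of the two sides. Then comes a reaction energy of -44.5 kcal/mol at PBE0-D3(BJ)/def2-TZVP//B3LYP-D3(BJ)/def2-SVP in the gas phase, in electronic energy, between the separate, relaxed molecules of the two sides. The last level gives a reaction energy of -42.2 kcal/mol at ωB97M-V/def2-TZVP//B3LYP-D3(BJ)/def2-SVP in the gas phase, in electronic energy, between the separate, relaxed molecules of the two sides.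

Back to the barrier, now level by level against the one that supplied the structures, in the same order. To begin, in electronic energy in the gas phase, the change from B3LYP-D3(BJ)/def2-SVP to B3LYP/6-31G(d)//B3LYP-D3(BJ)/def2-SVP raises the barrier, counted from the separated molecules, by 2.4 kcal/mol. Next, in electronic energy in the gas phase, the change from B3LYP-D3(BJ)/def2-SVP to M06-2X/6-31G(d)//B3LYP-D3(BJ)/def2-SVP raises the barrier, counted from the separated molecules, by 4.2 kcal/mol. Then, in electronic energy in the gas phase, the change from B3LYP-D3(BJ)/def2-SVP to PBE0-D3(BJ)/def2-TZVP//B3LYP-D3(BJ)/def2-SVP raises the barrier, counted from the separated molecules, by 3.2 kcal/mol. Finally, in electronic energy in the gas phase, the change from B3LYP-D3(BJ)/def2-SVP to ωB97M-V/def2-TZVP//B3LYP-D3(BJ)/def2-SVP raises the barrier, counted from the separated molecules, by 6.5 kcal/mol.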